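How far can someone get with this ring splitting by looking only at the drawing?

Start with what the forecaster had in front of it: the structures, the bonds that change, the level and the medium. No number from the calculation lay before it. The step as drawn is `CC[n:5]1[n:7][c:6](C2CCC2)[o:4][c:1]1=O>>CC[N-:5][N+:7]#[C:6]C1CCC1.O=[C:1]=[O:4]`. As drawn, from left to right, this step is a loss of carbon dioxide from a 1,3,4-oxadiazol-2(3H)-one to a nitrile imine.

Read the drawing slowly. The ring has five atoms, in the order C1, O4, C6, N7 and N5. C1 carries the carbonyl oxygen, N5 carries the ethyl group, and C6 carries the cyclobutyl group. As drawn, C6-O4 breaks and N5-C1 breaks, and no new bond forms. C1, O4 and the carbonyl oxygen end up as carbon dioxide. N5, N7 and C6 stay joined in the other fragment.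

Now the reasoning from those structures. The forecaster reasoned that the nitrile imine would be a high-energy dipole. It concluded that the step should be endothermic. It judged the barrier from that reasoning.

The two breaking bonds were expected to behave differently. The forecaster argued that growing triple-bond character between C6 and N7 would aid the cleavage of C6-O4. It thought the cyclobutyl group on C6 would help as an electron donor. The lone pair on N5 should feed into the carbonyl at C1 and should make N5-C1 resist stretching. The forecaster expected C6-O4 to be the stretched bond of the two, with N5-C1 somewhat shorter at the transition state. The forecaster reasoned that an endothermic step with a heavily distorted ring would have a late transition state. Both bonds should then stand stretched far beyond their reactant values.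

Now to the calculation. What follows is electronic energy at B3LYP-D3(BJ)/def2-TZVP on geometries from B3LYP-D3(BJ)/def2-SVP in the gas phase, with each barrier counted from the minimum at the reactant end of the path, wherever nothing else is named. The saddle point is characterised by a single imaginary frequency of 164i cm-1. The climb to it comes out as a barrier of 49.1 kcal/mol above the minimum at the reactant end of the path, in electronic energy at B3LYP-D3(BJ)/def2-TZVP//B3LYP-D3(BJ)/def2-SVP in the gas phase. The blind forecast of 38.0 kcal/mol for the barrier in electronic energy above the minimum at the reactant end of the path at B3LYP-D3(BJ)/def2-TZVP//B3LYP-D3(BJ)/def2-SVP in the gas phase lies 11.1 kcal/mol under the calculated value. For the step as a whole, the calculation has a reaction energy that comes to 37.8 kcal/mol between the minima at the two ends of the path, in electronic energy at B3LYP-D3(BJ)/def2-TZVP//B3LYP-D3(BJ)/def2-SVP in the gas phase.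

Take the carbon-oxygen bond. The path opens with C6-O4 measuring 1.36 Å at the reactant end of the path, and then comes C6-O4 measuring 2.55 Å at the transition state. The forecast of 2.05 Å for C6-O4 is 0.50 Å shorter than the calculated value.

The nitrogen-carbon bond is next in line. Its values are N5-C1 measuring 1.37 Å at the reactant end of the path, and then N5-C1 measuring 1.65 Å at the transition state. The forecast of 1.85 Å for N5-C1 is 0.20 Å longer than the calculated value.

Lengths are one measure, and bond orders are another. Charges are IAO charges and bond orders are Wiberg bond orders in the IAO basis, at B3LYP-D3(BJ)/def2-SVP. Among the atoms that end up in carbon dioxide, the path has O4 with a charge of -0.31 e at the reactant end of the path, and then O4 with a charge of -0.55 e at the transition state. The carbon of that unit shows C1 with a charge of 0.53 e at the reactant end of the path, and then C1 with a charge of 0.57 e at the transition state.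

Turn to the saddle point itself. The two breaking bonds appear as C6-O4 with a bond order of 0.08 and N5-C1 with a bond order of 0.63. The remaining ring bonds appear as C6-N7 with a bond order of 2.29, C1-O4 with a bond order of 1.58 and N7-N5 with a bond order of 1.24. The motion across the saddle can be read from its imaginary mode: of the stretching of the two breaking bonds in the imaginary mode, C6-O4 makes up 82%.

How far has each bond come? C6-O4 stands at 93% of its change in bond order at the transition state, and N5-C1 stands at 46% of its change in bond order. At the transition state, C6-O4 is further along than N5-C1. The two breaking bonds have made 70% of their change in bond order on average at the transition state. The blind forecast that the transition state would be late holds: the transition state is late. For steps of this kind the more reliable ωB97M-V/def2-TZVP puts the barrier about 9 kcal/mol higher than B3LYP-D3(BJ)/def2-TZVP does, which would make it about 58 kcal/mol for this step. ωB97M-V/def2-TZVP also gives this step a reaction energy of +48.8 kcal/mol, though it may overshoot there.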